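`C[C@@:5]1([CH:9]=O)[CH:8]=[CH:3][CH:7]=[C:2]1Cl>>C[C:5]1=[C:2](Cl)[CH:7]=[CH:3][C@H:8]1[CH:9]=O`

`C[C@:5]1([CH:9]=O)[CH:8]=[CH:3][CH:7]=[C:2]1c1ccc(Cl)cc1>>C[C:5]1=[C:2](c2ccc(Cl)cc2)[CH:7]=[CH:3][C@@H:8]1[CH:9]=O`

Read from left to right, both reactions drawn here are of one class: each is a [1,5]-sigmatropic shift of an acyl group around a cyclopentadiene ring.

The single change between the two structures is the group on C2: a chlorine atom in the chloro member, a 4-chlorophenyl ring in the 4-chlorophenyl member. Everything else in the two drawings is built alike. Each reactant is a cyclopentadiene with the ring atoms C5, C8, C3, C7 and C2. C5 is the saturated ring carbon and carries a methyl group and a formyl group, whose carbon is C9. C8, C3 and C7 carry one hydrogen each, and the ring double bonds are C8-C3 and C7-C2. In both members the C9-C8 bond forms and the C9-C5 bond breaks in the same step. Within the ring, C5-C2 rises to a double bond and C3-C7 rises to a double bond. C8-C3 drops to a single bond, and C7-C2 drops to a single bond. The formyl group stays intact, with C9 still bearing its oxygen and hydrogen. The changed group stays bonded to C2, which is a ring neighbour of C5, so it sits next to the atom that loses a bond. C8, the atom that gains one, lies two ring bonds from C2 by way of C5. Each product is another cyclopentadiene: C8 is now the saturated ring carbon, bearing a hydrogen and the formyl group, and the methyl group on C5 and the group on C2 stand at the two ends of the C5-C2 double bond.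

The zero of both barriers is the reactant at its lowest located minimum; gaps of 1.0 kcal/mol or less are left uncalled; no structure is optimised anew for the other kind of energy: geometries and harmonic frequencies are those of B3LYP-D3(BJ)/def2-SVP; the level B3LYP-D3(BJ)/def2-SVP and the gas phase hold for every barrier here; the free energies are for 298.15 K, each molecule taken as an ideal gas at 1 atm.

The chloro member comes to a barrier of 14.0 kcal/mol in electronic energy, the 4-chlorophenyl member to one of 15.3 kcal/mol: the chloro member has the lower one, by 1.3 kcal/mol.

The chloro member's barrier stands at 13.7 kcal/mol and the 4-chlorophenyl member's at 14.6 kcal/mol in free energy; with 0.9 kcal/mol between the two, the barriers are too close to call.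

The chloro member's barrier moves by -0.3 kcal/mol from electronic energy to free energy, the 4-chlorophenyl member's by -0.7 kcal/mol: the gap (the 4-chlorophenyl member's barrier less the chloro member's) goes from +1.3 kcal/mol to +0.9 kcal/mol and so moves by 0.4 kcal/mol.

With 155 pairs of 129 reactions of this class counted, a gap moves by 0.5 kcal/mol in the median where a barrier moves by 0.6 kcal/mol (sizes alone), and by 1.0 kcal/mol or less in eight pairs of ten; among the 65 pairs with a called gap in electronic energy the order is the same in free energy for 55, the other way round for none and too close to call for 10; this pair is one of those counted.

Should a further pair of this class come up, the gap in electronic energy carries over to free energy as it is, within 1.0 kcal/mol in eight cases of ten; a barrier by itself moves by 0.6 kcal/mol in the median, more than a gap (0.5 kcal/mol) but less than twice as far; what is counted is how the change of the kind of energy carries through a pair, not the error of the harmonic treatment.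

Worked on this pair: a move of 0.4 kcal/mol, within the 1.0 kcal/mol that eight of ten keep; the pair's order, called in electronic energy, comes too close to call in free energy.

How often such an estimate holds was counted on some computed cases of the class; for further cases it may hold less often.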